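Which bonds have to be made and broken in `F[C:2](=[CH2:8])[CH:5]=[O:3].C1C[CH:6]=[CH:7]O1>>F[C:2]1=[CH:5][O:3][C@@H:6]2CCO[C@@H:7]2[CH2:8]1`, and how high is the barrier of this step?

The step drawn here, read from left to right, is a hetero-Diels-Alder reaction of a heterodiene with an alkene.

Two bonds have to be made, C8-C7 and O3-C6, and no bond breaks outright. C8-C2 drops to a single bond, C5-O3 drops to a single bond, and C7-C6 drops to a single bond, while C2-C5 rises to a double bond.

Now place those atoms on the two molecules. The heterodiene `[CH2:8]=[C:2](F)[CH:5]=[O:3]` is an open chain, and its four reacting atoms run C8, C2, C5, O3. C8 is a methylene end with two hydrogens. C2 carries the fluorine and stands between C8 and C5. C5 is an aldehyde carbon with one hydrogen, doubly bonded to O3, which bears nothing else.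

The alkene `[CH:6]1=[CH:7]OCC1` is a five-membered ring of one oxygen and four carbons. C6 and C7 are its two doubly bonded carbons, each with one hydrogen. C7 is bonded to the ring oxygen, and C6 to a ring methylene group. The second methylene group links that one to the ring oxygen.

The methylene end C8 thus meets the oxygen-bearing C7, and O3 meets C6. At the saddle point the reacting atoms form a ring of six atoms, endo in shape.

The product `F[C:2]1=[CH:5][O:3][C@@H:6]2CCO[C@@H:7]2[CH2:8]1` has a new six-membered ring of O3, C5, C2, C8, C7 and C6, fused to the old five-membered ring at C6 and C7. Its double bond joins C2, with the fluorine, to C5, with its hydrogen.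

Geometries from B3LYP-D3(BJ)/def2-SVP; on them electronic energies in the gas phase, barriers from the separated molecules.

The barrier of this step: 27.1 kcal/mol at M06-2X/def2-TZVP; 27.9 kcal/mol at ωB97M-V/def2-TZVP; the move, +0.8 kcal/mol.

Over 153 steps of the class, computed alike, that change has a median of +0.4 kcal/mol; its middle eight tenths run from 0.0 kcal/mol to +0.8 kcal/mol: this step lies at the upper edge of that span.

Between M06-2X/def2-TZVP and ωB97M-V/def2-TZVP the class's median move is small, +0.4 kcal/mol: on a next step of this class computed alike it is the allowance that counts: 0.4 kcal/mol around the barrier at M06-2X/def2-TZVP with the median added, as in eight of ten or more of these steps.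

Held against this step: the sum, 27.5 kcal/mol, lies 0.4 kcal/mol from the barrier at ωB97M-V/def2-TZVP, 27.9 kcal/mol: inside the allowance.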